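`CCC[C:5]#[N+:8][CH-:1][C:7]1=[C:4]([CH3:6])CCC1>>CCC/[CH:5]=[N:8]/[CH:1]=[C:7]1/CCC[C:4]1=[CH2:6]`

`c1cncc([C:5]#[N+:8][CH-:1][C:7]2=[C:4]([CH3:6])CCC2)c1>>c1cncc(/[CH:5]=[N:8]/[CH:1]=[C:7]2/CCC[C:4]2=[CH2:6])c1`

Taken from left to right as drawn, each of the two reactions is a [1,6] shift of hydrogen from a methyl group, cis to the dipole on the far carbon of the vinyl group, to the nitrile carbon of a C-vinyl nitrile ylide, giving a 2-azatriene.

The single change between the two structures is the group on C5: a propyl group in the propyl member, a 3-pyridyl group in the 3-pyridyl member. On the left-hand side of each reaction stands a nitrile ylide attached to a five-membered carbocycle. C5 is triple-bonded to N8, which carries a formal positive charge. N8 is bonded to C1, a carbon with one hydrogen and a formal negative charge, and C1 is bonded to the ring atom C7. A ring double bond joins C7 to C4, and C4 carries the methyl carbon C6, which holds H6. On the right-hand side of each reaction stands a product with no formal charges, its ring bearing two exocyclic double bonds. The H6-C5 bond is new on this side, and the H6-C6 bond is gone. C6-C4 rises to a double bond, which makes C6 a terminal methylene carbon. C7-C1 rises to a double bond, and C4-C7 drops to a single bond. The triple bond between the nitrile carbon and nitrogen is drawn as a double bond on the right-hand side. On both sides of both reactions, the changed group is bonded directly to C5, an atom whose bonds change. The propyl group is joined there through a methylene carbon, the 3-pyridyl group through a ring carbon separated from the ring nitrogen by one further carbon.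

The reaction energies compared come from the single level B3LYP-D3(BJ)/def2-SVP, for the gas phase; the four numbers rest on the structures optimised at B3LYP-D3(BJ)/def2-SVP, on which the harmonic frequencies are computed at the same level; lower means further towards the negative; at 1.0 kcal/mol or less apart, two reaction energies are too close to call; right-hand side less left-hand side, taken between the reactant and the product, each at its lowest located minimum: that is either member's reaction energy; each free energy is that of ideal gases at 1 atm and 298.15 K. In electronic energy the reaction energy of the propyl member is -20.0 kcal/mol and that of the 3-pyridyl member -22.3 kcal/mol; the 3-pyridyl member's reaction energy is the lower of the two, by 2.3 kcal/mol. In free energy, -18.2 kcal/mol is computed as the reaction energy of the propyl member, -20.4 kcal/mol as that of the 3-pyridyl member: the 3-pyridyl member is lower in reaction energy by 2.2 kcal/mol. Run the 3-pyridyl member's reaction forwards and the propyl member's backwards, on paper: the energy of that exchange is the 3-pyridyl member's reaction energy less the propyl member's. The step from electronic energy to free energy changes the reaction energy of the propyl member by +1.8 kcal/mol and that of the 3-pyridyl member by +1.9 kcal/mol; the difference was -2.3 kcal/mol and becomes -2.2 kcal/mol: a change of 0.1 kcal/mol. For this class the count runs over 123 pairs, which draw on 113 reactions: one reaction energy shifts by 2.1 kcal/mol and a pair's difference by 0.5 kcal/mol (median sizes); in eight pairs out of ten the difference changes by 1.0 kcal/mol at most; for the 88 pairs that can be ranked in electronic energy, the ranking in free energy is the same in 78, reversed in none and too close to call in 10; this pair is one of the pairs counted for the class. Looking ahead to the next pair of this class, the difference in free energy can be put equal to the one in electronic energy, a rule that is off by 1.0 kcal/mol or less eight times out of ten; of the 88 ranked pairs the ranking survives in 78; for a single reaction energy the median shift is 2.1 kcal/mol: at least twice a difference's 0.5 kcal/mol; the accuracy of the harmonic treatment is not what these counts test. This pair's own difference changes by 0.1 kcal/mol between the two settings, within the rule's 1.0 kcal/mol; in electronic energy as in free energy, the lower reaction energy belongs to the 3-pyridyl member.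

How often such an estimate holds was counted on some computed cases of the class; for further cases it may hold less often.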